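`COC(=O)C[N+:3](=[CH2:9])[O-:1].C1[CH:7]=[CH:8]1>>COC(=O)C[N:3]1[CH2:9][C@@H:7]2C[C@@H:8]2[O:1]1`

`CC[N+:3](=[CH2:9])[O-:1].C1[CH:7]=[CH:8]1>>CC[N:3]1[CH2:9][C@@H:7]2C[C@@H:8]2[O:1]1`

The pair shown is made of two reactions of a single class: from left to right as drawn, a 1,3-dipolar cycloaddition of a nitrone to an alkene each time.

Single change between the two: the group on N3, which is (methoxycarbonyl)methyl in the (methoxycarbonyl)methyl member and ethyl in the ethyl member. Left-hand side, both members: two separate molecules. One is the nitrone, with N3 formally positive, double-bonded to C9 and single-bonded to O1, which is formally negative. The other is the alkene, a three-membered ring whose double bond joins C7 and C8. Right-hand side, both members: one neutral molecule, with a five-membered ring of N3, C9, C7, C8 and O1 sharing the C7-C8 edge with the three-membered ring. Two bonds form: C9-C7 closes one side of the new ring and O1-C8 the other. C9-N3 drops to a single bond, and so does C7-C8. Both formal charges are gone. Now the group. It sits on N3 on both sides, directly on an atom whose bonds change, at one end of C9-N3. In the (methoxycarbonyl)methyl member a methylene carbon ties N3 to the ester group, one atom off N3; in the ethyl member that methylene carbon carries a methyl end.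

A difference of 1.0 kcal/mol or less is too close to call; above that, the lower reaction energy is the more negative or less positive one; the level B3LYP-D3(BJ)/def2-SVP and the gas phase are common to the four reaction energies; neither kind of energy has structures of its own: structures and harmonic frequencies are those of B3LYP-D3(BJ)/def2-SVP; for both members the reaction energy is taken between the separate, relaxed molecules of the two sides, right-hand side less left-hand side; each free energy is that of ideal gases at 1 atm and 298.15 K; two molecules end as one in both reactions: translation and rotation are given up for vibration, a loss of entropy that the free energy counts and the electronic energy does not.

In electronic energy the reaction energy of the (methoxycarbonyl)methyl member is -58.8 kcal/mol and that of the ethyl member -56.1 kcal/mol; the two differ by 2.7 kcal/mol, with the (methoxycarbonyl)methyl member the lower.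

For the reaction energy in free energy the calculation returns -41.1 kcal/mol for the (methoxycarbonyl)methyl member and -38.5 kcal/mol for the ethyl member; the two differ by 2.6 kcal/mol, with the (methoxycarbonyl)methyl member the lower.

On paper, the ethyl member's reaction forwards and the (methoxycarbonyl)methyl member's backwards add up to an exchange, whose energy is the ethyl member's reaction energy less the (methoxycarbonyl)methyl member's.

As the kind of energy changes, the (methoxycarbonyl)methyl member's reaction energy shifts by +17.7 kcal/mol, the ethyl member's by +17.6 kcal/mol; with its sign, the difference is +2.7 kcal/mol before and +2.6 kcal/mol after the change, 0.1 kcal/mol apart.

Within the class (286 counted pairs from 353 reactions), the median sizes are 17.5 kcal/mol for the shift of a reaction energy and 0.5 kcal/mol for the change of a difference; in eight pairs out of ten the change stays at 1.0 kcal/mol or less; for the 195 pairs that can be ranked in electronic energy, the ranking in free energy is the same in 174, reversed in none and too close to call in 21; that count includes this pair.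

In the case of one more pair from this class, no correction is applied: the difference in electronic energy is taken over in free energy, and eight times out of ten that misses by 1.0 kcal/mol or less; the ranking is kept in 174 of 195 ranked pairs; single reaction energies are shifted at least twice as much, 17.5 kcal/mol against 0.5 kcal/mol in the median; the counts compare one setting with the other and give no verdict on the harmonic treatment.

This pair: a change of 0.1 kcal/mol in the difference, within the 1.0 kcal/mol that covers eight pairs in ten; the (methoxycarbonyl)methyl member stays the lower member, in electronic energy and in free energy.

How often such an estimate holds was counted on some computed cases of the class; for further cases it may hold less often.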